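`CC[N+:3](=[CH2:7])[B-:9](F)(F)[CH2:2]/[CH:1]=[CH:5]/C`

C5-C7 has to form and C2-B9 has to break, and I write the step down: `CC[N+:3](=[CH2:7])[B-:9](F)(F)[CH2:2]/[CH:1]=[CH:5]/C>>CC[N:3]([CH2:7][C@H:5](C)[CH:1]=[CH2:2])[B:9](F)F`

As drawn, from left to right, this step is a transfer of the allyl group from boron to the imine carbon within the adduct of an allylborane with an imine, over a ring of six, giving an aminoborane.

I read the left side. N3 carries the ethyl group and a formal plus charge, and it is double-bonded to C7. B9 carries two fluorines and a formal minus charge, and it is bonded to N3 and to C2. From C2 the chain runs to C1, then across a double bond to C5, which holds the methyl group.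

Now the right side. C5 is bonded to C7, to C1 and to its methyl group. C1 and C2 make up the vinyl end of the chain. B9 has lost C2 and stays on N3, and both formal charges are gone. In the drawing C1-C2 rises to a double bond, C5-C1 drops to a single bond, and N3-C7 drops to a single bond.

I count the atoms around the loop: C7, N3, B9, C2, C1, C5. That makes six. At the transition state the calculation has these six atoms as a ring in a boat.

I fix my terms now. The setting, unless another is named: electronic energy, B3LYP-D3(BJ)/def2-SVP, the gas phase, with a barrier measured from the minimum at the reactant end of the path. By bond order is meant the Wiberg bond order in the IAO basis, by charge the IAO charge.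

Where on the path does the transition state lie? 47% of the stretch of the path in which the bonds change lies before the transition state. I read C5-C7 and C2-B9 there: 47% into the stretch of the path in which the bonds change, the electronic energy at B3LYP-D3(BJ)/def2-SVP in the gas phase stands at 11.6 kcal/mol above the minimum at the reactant end of the path; C5-C7 is 2.11 Å long (bond order 0.43), C2-B9 is 1.94 Å long (0.50).

How high is the barrier? The calculation gives an 11.6 kcal/mol barrier above the minimum at the reactant end of the path, in electronic energy at B3LYP-D3(BJ)/def2-SVP in the gas phase. Beside it stands a 15.7 kcal/mol barrier above the minimum at the reactant end of the path, in electronic energy at ωB97M-V/def2-TZVP//B3LYP-D3(BJ)/def2-SVP in the gas phase.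

How far have the two bonds come at the transition state? At the transition state the two forming and breaking bonds stand, on average, at 43% of their change in bond order; under 40% counts as early and over 60% as late, so it is central; the per cent of the stretch measures something else, the place on the way. The path has a single stage.

I go on to C5 and B9. 98% into the stretch of the path in which the bonds change, the electronic energy at B3LYP-D3(BJ)/def2-SVP in the gas phase stands at 12.6 kcal/mol below the minimum at the reactant end of the path; C5-C7 is 1.60 Å long (bond order 0.93), C2-B9 is 2.57 Å long (0.06). The path goes on beyond the point at 98% of that stretch: the energy there is still 10.3 kcal/mol above the minimum at the product end of the path. The step has a reaction energy of -22.9 kcal/mol between the minima at the two ends of the path, in electronic energy at B3LYP-D3(BJ)/def2-SVP in the gas phase.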